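`Fc1c(F)c(F)c(-[c:5]2nc[cH:9][n:3][n:8]2)c(F)c1F.C1CC1[C:7]#[CH:4]`

Start with the bonds that have to be made and broken, C5-C4, C9-C7, C5-N8 and N3-C9, and read them off the reaction as drawn: `Fc1c(F)c(F)c(-[c:5]2nc[cH:9][n:3][n:8]2)c(F)c1F.C1CC1[C:7]#[CH:4]>>Fc1c(F)c(F)c(-[c:5]2nc[cH:9][c:7](C3CC3)[cH:4]2)c(F)c1F.[N:3]#[N:8]`. As drawn, from left to right, this step is a Diels-Alder reaction of a triazine or pyridazine with an alkyne in which dinitrogen leaves in the same kinetic step. From the saddle point the path followed at this level leads down to the aromatic ring and dinitrogen and passes the bicyclic adduct's geometry without stopping at a minimum.

What do you have on the left? One molecule is a triazine, a six-membered ring of three nitrogen atoms and three carbon atoms. A pentafluorophenyl group stands on C5, and a hydrogen stands on C9. N8 and N3 are bonded to each other in that ring, N8 holds C5, and N3 holds C9. The other molecule is cyclopropylacetylene: C4 is the alkyne's end carbon with its hydrogen, and C7 bears the cyclopropyl group.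

And on the right? You again have two molecules: dinitrogen, made of N3 and N8, and a pyridine that carries the pentafluorophenyl group and the cyclopropyl group.

Which bonds are new? C5-C4 forms, joining the carbon with the pentafluorophenyl group to the alkyne carbon with the hydrogen. C9-C7 forms, joining the other reacting ring carbon to the carbon with the cyclopropyl group.

What is gone? C5-N8 breaks and N3-C9 breaks, and these two losses release N3 and N8 from the ring. N8-N3 is the triple bond of dinitrogen on the right. C4-C7, the triple bond of the alkyne on the left, is a ring bond of the pyridine on the right.

In this class two molecules become two others; a single level serves throughout, B3LYP-D3(BJ)/def2-SVP in the gas phase, for geometries and harmonic frequencies too; a reaction energy here is the product side's energy less the reactant side's, taken between the separate, relaxed molecules of the two sides; 298.15 K, every species an ideal gas at 1 atm. In electronic energy the reaction energy is -101.6 kcal/mol, in free energy -97.6 kcal/mol: this step's correction comes to +4.0 kcal/mol. Zero-point energy and thermal enthalpy give +1.4 kcal/mol of the correction, the entropy term +2.6 kcal/mol. For the 2,071 computed steps of whatever class in which two molecules become two others, the largest with 23 non-hydrogen atoms, the corrections have their median at +1.9 kcal/mol; +0.1 kcal/mol to +3.7 kcal/mol holds four in five; so a step of no known class is estimated by its electronic reaction energy plus 1.9 kcal/mol, with 1.8 kcal/mol as the margin. A step run backwards has the opposite correction, though, so that estimate holds only for steps like those counted. The 156 steps counted for this class have their median correction at +3.9 kcal/mol, and four in five of the corrections lie between +2.1 kcal/mol and +4.9 kcal/mol; this step lies inside that range. The reaction energy in free energy of a further step of this class is estimated by its electronic reaction energy plus 3.9 kcal/mol, the margin being 1.8 kcal/mol (how far that range reaches from its median); neither margin says how accurate a reaction energy is at this level: each measures the spread of the correction. Worked on this step, the rule by the count of molecules gives -99.7 kcal/mol; computed: -97.6 kcal/mol; 2.1 kcal/mol apart, outside the count's margin of 1.8 kcal/mol. With the class's median instead, -101.6 kcal/mol plus 3.9 kcal/mol makes -97.7 kcal/mol, 0.1 kcal/mol away from the computed -97.6 kcal/mol, inside the class's margin of 1.8 kcal/mol; on this step the class's rule is the closer of the two.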